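`N#CC[N+:3]#[C-:10].Cl[c:5]1[n:2][n:9][c:8](Cl)[n:7][n:11]1`

The bonds to make are C10-C5 and C10-C8, in the step `N#CC[N+:3]#[C-:10].Cl[c:5]1[n:2][n:9][c:8](Cl)[n:7][n:11]1>>N#CC[N:3]=[C:10]1[C@@:5]2(Cl)[N:2]=[N:9][C@:8]1(Cl)[N:7]=[N:11]2`. Both new bonds end on C10, the terminal carbon of the isocyanide, and nothing has to break outright. C5 and C8 stand opposite each other in the six-membered ring, and each carries a chlorine that it keeps in the product. C10 ends up as a one-atom bridge between them, still tied to N3, which carries the cyanomethyl arm. C5 and C8 each finish with four single bonds. Around the ring, C5-N2, C5-N11, C8-N9 and N7-C8 each drop to a single bond, while N9-N2 and N11-N7 each rise to a double bond. C10-N3 drops from a triple to a double bond, and the formal charges on C10 and N3 are gone in the product.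

As drawn, from left to right, this step is a [4+1] cycloaddition of an isocyanide to a 1,2,4,5-tetrazine.

From a calculation on this step I want two answers. How high is the saddle point? And how much does that figure differ from one level to the next? The saddle point and the minima on both sides were optimised at B3LYP-D3(BJ)/def2-SVP, and every other level here is a single-point energy on those structures. For what comes, unless the sentence names something else, read every energy as electronic energy at B3LYP-D3(BJ)/def2-SVP in the gas phase and every barrier as measured from the separated molecules.

Start with the two levels whose names open like that of the geometry's own. The calculation finds that, in electronic energy in the gas phase, the change from B3LYP-D3(BJ)/def2-SVP to B3LYP/6-31G(d)//B3LYP-D3(BJ)/def2-SVP raises the barrier, counted from the separated molecules, by 4.0 kcal/mol. For the second of them, in electronic energy in the gas phase, the change from B3LYP-D3(BJ)/def2-SVP to B3LYP-D3(BJ)/6-31G(d)//B3LYP-D3(BJ)/def2-SVP lowers the barrier, counted from the separated molecules, by 1.6 kcal/mol. One level changes the functional name and keeps the basis set of those two. Here, in electronic energy in the gas phase, the change from B3LYP-D3(BJ)/def2-SVP to M06-2X/6-31G(d)//B3LYP-D3(BJ)/def2-SVP moves the barrier, counted from the separated molecules, by 0.1 kcal/mol: the two values count as about the same. The last two levels each carry their own functional on one shared basis set. On this saddle point, in electronic energy in the gas phase, the change from B3LYP-D3(BJ)/def2-SVP to PBE0-D3(BJ)/def2-TZVP//B3LYP-D3(BJ)/def2-SVP lowers the barrier, counted from the separated molecules, by 2.5 kcal/mol. And for the last of them, in electronic energy in the gas phase, the change from B3LYP-D3(BJ)/def2-SVP to ωB97M-V/def2-TZVP//B3LYP-D3(BJ)/def2-SVP raises the barrier, counted from the separated molecules, by 4.0 kcal/mol.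

Now the barriers themselves: in the calculation, the barrier in electronic energy above the separated molecules in the gas phase, always with the saddle point and the minima on both sides as optimised at B3LYP-D3(BJ)/def2-SVP, comes to 12.7 kcal/mol at B3LYP-D3(BJ)/def2-SVP, 16.7 kcal/mol at B3LYP/6-31G(d), 11.1 kcal/mol at B3LYP-D3(BJ)/6-31G(d), 12.8 kcal/mol at M06-2X/6-31G(d), 10.2 kcal/mol at PBE0-D3(BJ)/def2-TZVP and 16.7 kcal/mol at ωB97M-V/def2-TZVP.

What about the two sides of the step, the separate starting molecules and the bridged product? The geometry's own level yields a reaction energy that comes to -6.6 kcal/mol between the separate, relaxed molecules of the two sides, in electronic energy at B3LYP-D3(BJ)/def2-SVP in the gas phase. Next in line stands a reaction energy that comes to -2.8 kcal/mol between the separate, relaxed molecules of the two sides, in electronic energy at B3LYP/6-31G(d)//B3LYP-D3(BJ)/def2-SVP in the gas phase. Then comes a reaction energy that comes to -9.5 kcal/mol between the separate, relaxed molecules of the two sides, in electronic energy at B3LYP-D3(BJ)/6-31G(d)//B3LYP-D3(BJ)/def2-SVP in the gas phase. The calculation continues with a reaction energy that comes to -8.8 kcal/mol between the separate, relaxed molecules of the two sides, in electronic energy at M06-2X/6-31G(d)//B3LYP-D3(BJ)/def2-SVP in the gas phase. After that stands a reaction energy that comes to -13.1 kcal/mol between the separate, relaxed molecules of the two sides, in electronic energy at PBE0-D3(BJ)/def2-TZVP//B3LYP-D3(BJ)/def2-SVP in the gas phase. The list closes with a reaction energy that comes to -7.6 kcal/mol between the separate, relaxed molecules of the two sides, in electronic energy at ωB97M-V/def2-TZVP//B3LYP-D3(BJ)/def2-SVP in the gas phase.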